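`FC(F)(F)[C:6]([CH:7]=[CH2:8])=[CH2:3].c1cc(C[CH:9]=[O:5])ccn1`

When people quote "the barrier" of this reaction, which number do they mean, and counted from where?

Start with the ring of six atoms in which the bonds change: C3, C6, C7, C8, C9 and O5. Those atoms come from two molecules, and the step as drawn is `FC(F)(F)[C:6]([CH:7]=[CH2:8])=[CH2:3].c1cc(C[CH:9]=[O:5])ccn1>>FC(F)(F)[C:6]1=[CH:7][CH2:8][C@@H:9](Cc2ccncc2)[O:5][CH2:3]1`

The step drawn here, read from left to right, is a hetero-Diels-Alder reaction of a diene with a heterodienophile.

Read the drawing from left to right. Two bonds form, C8-C9 and C3-O5, and the ring closes. C6-C3 drops to a single bond, C8-C7 drops to a single bond, and C9-O5 drops to a single bond. C7-C6 rises to a double bond. The trifluoromethyl group stays on C6, and the pyridine ring stays on the carbon chain at C9. The transition state is exo.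

Every number in this answer belongs to that one saddle point, so two questions are open. Which kind of energy is meant? From which zero is it counted?

Let us fix a home base. Unless something else is named, barriers are counted from the separated molecules and given in electronic energy, in the gas phase, at ωB97M-V/def2-TZVP//B3LYP-D3(BJ)/def2-SVP. On that footing the step has a barrier of 22.7 kcal/mol at ωB97M-V/def2-TZVP//B3LYP-D3(BJ)/def2-SVP in the gas phase, in electronic energy, above the separated molecules.

Now walk through the kinds of energy, starting with the zero-point energy. That correction gives a barrier of 24.9 kcal/mol at ωB97M-V/def2-TZVP//B3LYP-D3(BJ)/def2-SVP in the gas phase, in electronic energy with zero-point energy, above the separated molecules.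

The enthalpy of activation is the enthalpy of the saddle point minus the enthalpy of the starting point, each with its vibrational and thermal terms included.

For this step the enthalpy entry is a barrier of 24.0 kcal/mol at ωB97M-V/def2-TZVP//B3LYP-D3(BJ)/def2-SVP in the gas phase, in enthalpy, above the separated molecules.

Free energy comes next, and here the step has a barrier of 37.9 kcal/mol at ωB97M-V/def2-TZVP//B3LYP-D3(BJ)/def2-SVP in the gas phase, in free energy (harmonic, 1 atm), above the separated molecules. The same move can be followed at the geometry's own level: the barrier, counted from the separated molecules, rises by 15.2 kcal/mol when free energy (harmonic, 1 atm) takes the place of electronic energy at B3LYP-D3(BJ)/def2-SVP in the gas phase.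

Two choices remain inside free energy. The treatment of the low modes gives a barrier of 39.3 kcal/mol at ωB97M-V/def2-TZVP//B3LYP-D3(BJ)/def2-SVP in the gas phase, in free energy (low modes after Grimme, 1 atm), above the separated molecules. The standard state gives a barrier of 36.0 kcal/mol at ωB97M-V/def2-TZVP//B3LYP-D3(BJ)/def2-SVP in the gas phase, in free energy (harmonic, 1 M), above the separated molecules. With both choices made, the step has a barrier of 37.4 kcal/mol at ωB97M-V/def2-TZVP//B3LYP-D3(BJ)/def2-SVP in the gas phase, in free energy (low modes after Grimme, 1 M), above the separated molecules.

Now the second question, the zero. The two partners can also be taken as a complex, the minimum at the reactant end of the path. From that minimum the step has a barrier of 30.0 kcal/mol at ωB97M-V/def2-TZVP//B3LYP-D3(BJ)/def2-SVP in the gas phase, in electronic energy, above the complex of the two partners. In free energy, the same starting point gives a barrier of 32.2 kcal/mol at ωB97M-V/def2-TZVP//B3LYP-D3(BJ)/def2-SVP in the gas phase, in free energy (harmonic, 1 M), above the complex of the two partners. How far apart do the two zeros lie? Counted from the complex of the two partners the barrier in electronic energy at B3LYP-D3(BJ)/def2-SVP in the gas phase is 9.9 kcal/mol higher than counted from the separated molecules. The depth of the complex is no sharp number here: in a double-zeta basis close partners borrow each other's basis functions, and that lowers both the complex and the transition state by a few kcal/mol against the separated molecules.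

Finally, where does the step lead? The ring closes to `FC(F)(F)C1=CC[C@@H](Cc2ccncc2)OC1`.

The step has a -24.2 kcal/mol reaction energy at ωB97M-V/def2-TZVP//B3LYP-D3(BJ)/def2-SVP in the gas phase, in electronic energy, between the minima at the two ends of the path.

The step shows a -21.7 kcal/mol reaction energy at B3LYP-D3(BJ)/def2-SVP in the gas phase, in electronic energy, between the minima at the two ends of the path.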